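`CC(C)([N+](=O)[O-])[C:9]#[CH:5].C[S:3][OH:2]>>CC(C)([N+](=O)[O-])/[CH:9]=[CH:5]/[S@@:3](C)=[O:2]` is the nitro member, and `CCC(C)(C)[C:9]#[CH:5].C[S:3][OH:2]>>CCC(C)(C)/[CH:9]=[CH:5]/[S@:3](C)=[O:2]` is the ethyl member.

The two reactions shown share their class: either one, taken from left to right as drawn, is a syn addition of a sulfenic acid to an alkyne over five centres, giving the vinyl sulfoxide.

Same in both: the left-hand side is two molecules, a terminal alkyne and the sulfenic acid, and the acid is identical, a methyl group on S3, then O2, then H2. In each alkyne the triple bond runs between C5, which carries a hydrogen, and C9, whose other neighbour is a carbon with two methyl groups on it. The right-hand side is one molecule, the vinyl sulfoxide. Bonds it has that the left-hand side lacks: C9-H2 and C5-S3, so two new bonds, with the former H2 now on C9 and S3 on C5. Gone: O2-H2. C9-C5 is a triple bond on the left and a double bond on the right, and the sulfur-oxygen bond is single on the left and double on the right. The one changed group is on the neighbour of C9 that carries the two methyl groups: a nitro group in the nitro member, bonded through its nitrogen, and an ethyl group in the ethyl member, bonded through its methylene carbon. So on both sides the changed group is attached to the carbon next to C9, two bonds from C9 itself and three from C5.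

The same structures, those optimised in the gas phase, are used in both media; the reaction energies compared are electronic ones, from the single level B3LYP-D3(BJ)/def2-SVP; a reaction energy is, for both members, the difference between the separate, relaxed molecules of the two sides, left-hand side subtracted from right-hand side; which member has the lower, that is the more negative, reaction energy is said only for differences above 1.0 kcal/mol.

The nitro member's reaction energy in the gas phase amounts to -28.5 kcal/mol, the ethyl member's to -25.9 kcal/mol: a difference of 2.6 kcal/mol, and the nitro member lies lower.

For the reaction energy in a conductor-like polarizable continuum model of toluene the calculation returns -28.1 kcal/mol for the nitro member and -25.6 kcal/mol for the ethyl member: a difference of 2.5 kcal/mol, and the nitro member lies lower.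

The difference, the ethyl member's reaction energy less the nitro member's, is itself a reaction energy: that of a formal exchange, the ethyl member's reaction run forwards and the nitro member's run backwards.

Between the gas phase and the conductor-like model of toluene the shifts in reaction energy are +0.4 kcal/mol for the nitro member, +0.3 kcal/mol for the ethyl member; that takes the difference from +2.6 kcal/mol to +2.5 kcal/mol: a change of 0.1 kcal/mol.

Within the class (217 counted pairs from 172 reactions), the median shift of a reaction energy is 0.5 kcal/mol in size, the median change of a difference 0.3 kcal/mol; eight in ten differences change by 0.5 kcal/mol or less; ranking is possible in the gas phase for 144 pairs: in the conductor-like model of toluene the ranking comes out the same in 137, opposite in none, too close to call in 7; this pair is part of that count.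

If a further pair from the class is to be judged, estimate the difference in the conductor-like model of toluene by the one in the gas phase; eight times out of ten the two lie within 0.5 kcal/mol; of the 144 ranked pairs the ranking survives in 137; for a single reaction energy the median shift is 0.5 kcal/mol, above the difference's 0.3 kcal/mol yet under two times that; the counts compare one setting with the other and give no verdict on the continuum model.

This pair's own difference changes by 0.1 kcal/mol between the two settings, within the rule's 0.5 kcal/mol; the ranking is the same both times: the nitro member lies lower in the gas phase and in the conductor-like model of toluene.

How often such an estimate holds was counted on some computed cases of the class; for further cases it may hold less often.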